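The ring of atoms in which the bonds change can be read from the reaction as drawn: `C/[N:3]=[N+:5](\C)[N-:4]C(=O)C(F)(F)F.N#CC[CH:8]=[CH2:1]>>C[N:3]1[N:5](C)[N:4](C(=O)C(F)(F)F)[CH2:1][C@H:8]1CC#N`. One partner, `C/[N:3]=[N+:5](\C)[N-:4]C(=O)C(F)(F)F`, brings a chain of three nitrogens, N3, N5 and N4. N3 carries a methyl group and is joined to N5 by a double bond. N5 carries another methyl group and a formal positive charge, and N4 carries a formal negative charge and the trifluoroacetyl group. The other partner, `N#CC[CH:8]=[CH2:1]`, brings a carbon-carbon double bond between C8 and C1. C1 is a methylene end, and C8 bears a methylene group that carries the cyano group. The two ends of the nitrogen chain are the atoms that bond to the two carbons: N3-C8 forms, and N4-C1 forms. Two bonds therefore form in this one step. N3-N5 drops to a single bond, and C8-C1 drops to a single bond. At the saddle point the reacting atoms N3, N5, N4, C1 and C8 form a ring of five atoms, and the transition state is exo. The drawn product, `C[N:3]1[N:5](C)[N:4](C(=O)C(F)(F)F)[CH2:1][C@H:8]1CC#N`, is a five-membered ring with three nitrogens in a row and two carbons, every ring bond drawn single and no formal charge left on N5 or N4. No atom leaves either partner, so the product holds every atom of both. The methyl groups stay on N3 and N5, the trifluoroacetyl group stays on N4, and the methylene group with the cyano group stays on C8 as a side chain of the ring. How high is the climb to this saddle point, and how far does it differ from one calculation to the next?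

Each number in a solvent rests on single points at the gas-phase geometries, in electronic energy at B3LYP-D3(BJ)/def2-SVP, and is set against the gas phase; the barrier is counted from the complex of the two partners; up to 0.5 kcal/mol counts as about the same. The calculation gives a barrier of 12.4 kcal/mol in the gas phase. In the conductor-like model acetonitrile raises the barrier by 1.4 kcal/mol and toluene raises it by 0.8 kcal/mol. In SMD acetonitrile raises the barrier by 1.2 kcal/mol and toluene raises it by 0.3 kcal/mol: the second counts as about the same as in the gas phase. Which of the two continuum models is used, the conductor-like one or SMD, moves the barrier by no more than 0.5 kcal/mol for either solvent. Charges are IAO charges. The labelled atoms are, as drawn, N3, N5 and N4 of the nitrogen chain and C8 and C1 of the carbon-carbon double bond, and the bonds that change at them are N3-C8, N4-C1, N3-N5, C8-C1 and N5-N4. At the transition state the labelled atoms bear 0.28 e less charge, signs aside, than at the reactant end of the path. Take 100 steps computed alike whose labelled atoms bear over 0.10 e less charge, signs aside, at the transition state: acetonitrile in the conductor-like model lowers the barrier in 31 of them, leaves it about the same in 35 and raises it in 34; this step is among the 34 with the higher barrier; in SMD acetonitrile raises this step's barrier.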